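Which bonds change in `CN(C)C(=O)[C:5]1=[CH:7][CH2:10][CH2:11][CH:4]=[CH:1]1.[CH2:8]=[CH2:13]>>CN(C)C(=O)[c:5]1[cH:7][cH:10][cH:11][cH:4][cH:1]1.[CH3:8][CH3:13]`, and how high is the barrier of this step?

H10-C8 and H11-C13 form, and H10-C10 and C11-H11 break: two bonds are made and two are broken. The reactant `CN(C)C(=O)[C:5]1=[CH:7][CH2:10][CH2:11][CH:4]=[CH:1]1` is a six-membered ring with a dimethylamide group on C5. Going round the ring, C5 is joined to C7 by a double bond, C7 to C10 by a single bond, C10 to C11 by a single bond, C11 to C4 by a single bond, C4 to C1 by a double bond, and C1 back to C5 by a single bond. C10 and C11 are the two saturated ring carbons, they are neighbours, and each carries two hydrogens as drawn. One of each pair moves: H10 from C10 and H11 from C11. The other two stay on the ring.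

Both moving hydrogens go to ethene `[CH2:8]=[CH2:13]`, whose two carbons are C8 and C13. H10 lands on C8, H11 lands on C13, and C8-C13 drops to a single bond. That gives `CC`.

The ring changes in the same step. The ring drawn in `CN(C)C(=O)[c:5]1[cH:7][cH:10][cH:11][cH:4][cH:1]1` is a benzene ring. Written with alternating bonds, C10-C7, C11-C4 and C1-C5 rise to a double bond, and C5-C7 and C4-C1 drop to a single bond. C10-C11, the sixth ring bond, gains double-bond character in the benzene ring. C7, C1 and C4 each keep their one hydrogen, and C5 keeps its amide carbon. The dimethylamide group takes no part, and none of its bonds changes. No atom carries a formal charge on either side of the arrow.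

Each number in a solvent rests on single points at the gas-phase geometries, in electronic energy at B3LYP-D3(BJ)/def2-SVP, and is set against the gas phase; the barrier is counted from the complex of the two partners; up to 0.5 kcal/mol counts as about the same. For this step the calculation gives a barrier of 26.7 kcal/mol in the gas phase. Acetonitrile lowers the barrier by 0.4 kcal/mol in the conductor-like model and lowers it by 1.0 kcal/mol in SMD: the first counts as about the same as in the gas phase. Toluene lowers the barrier by 0.2 kcal/mol in the conductor-like model and lowers it by 0.8 kcal/mol in SMD: the first counts as about the same as in the gas phase. Between the two solvents in the conductor-like model the barrier differs by 0.2 kcal/mol, which counts as about the same. Charges are IAO charges. The named atoms are the six ring carbons C1, C4, C5, C7, C10 and C11, the two ethene carbons C8 and C13, and the moving hydrogens H10 and H11; at them H10-C8 and H11-C13 form, H10-C10 and C11-H11 break, C8-C13, C5-C7 and C4-C1 drop to a single bond, and C10-C11, C10-C7, C11-C4 and C1-C5 gain double-bond character. The named atoms bear about as much charge, whatever its sign, at the transition state as at the reactant end of the path. Take 100 steps computed alike whose named atoms bear about as much charge, signs aside, at the transition state: acetonitrile in the conductor-like model lowers the barrier in 46 of them, leaves it about the same in 36 and raises it in 18; this step is among the 36 with about the same barrier; in SMD acetonitrile lowers this step's barrier. On the same geometries the more reliable ωB97M-V/def2-TZVP gives this step a gas-phase barrier of 36.7 kcal/mol.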